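`CC(C)/[CH:9]=[S+:5]/[O-:8].FC(F)(F)[C:4]#[CH:7]>>CC(C)[C@H:9]1[S:5][O:8][CH:7]=[C:4]1C(F)(F)F`

`CC(C)/[CH:9]=[S+:5]/[O-:8].C[C:4]#[CH:7]>>CC(C)[C@@H:9]1[S:5][O:8][CH:7]=[C:4]1C`

As drawn, from left to right, either reaction is a 1,3-dipolar cycloaddition of a sulfine (a thiocarbonyl oxide) to an alkyne.

The single change between the two structures is the group on C4: the trifluoromethyl member carries a trifluoromethyl group there, and the methyl member a methyl group. Both members start from one sulfine, in which C9 bears a hydrogen and an isopropyl group and is double-bonded to S5. S5 has a formal positive charge and is singly bonded to O8, which has a formal negative charge. The alkyne in each member is terminal: C7 bears a hydrogen, and a triple bond joins C7 to C4. In both members two bonds form, C9-C4 and O8-C7, and none breaks as drawn. C9-S5 drops to a single bond, and C4-C7 becomes a double bond. The changed group thus sits directly on C4, an atom of the new bond C9-C4. The products are neutral five-membered rings that run from C9 through S5, O8, C7 and C4 back to C9, with the isopropyl group on C9 and a double bond between C7 and C4. The product of the trifluoromethyl member has its trifluoromethyl group on C4, and that of the methyl member has its methyl group there.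

One set of geometries, from B3LYP-D3(BJ)/def2-SVP, serves both kinds of energy, and the harmonic frequencies come from there too; both members' barriers are counted from the separated molecules; two barriers that lie 1.0 kcal/mol or less apart count as too close to call; the level B3LYP-D3(BJ)/def2-SVP and the gas phase apply to every barrier here; for the free energies every molecule counts as an ideal gas at 1 atm and 298.15 K; the free energy, unlike the electronic energy, counts that two separate molecules give up free motion to reach one saddle point.

In electronic energy the barrier is 5.0 kcal/mol for the trifluoromethyl member and 13.8 kcal/mol for the methyl member: the two lie 8.8 kcal/mol apart, and the trifluoromethyl member has the lower barrier.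

In free energy, the trifluoromethyl member has a barrier of 18.6 kcal/mol and the methyl member one of 26.9 kcal/mol: the trifluoromethyl member has the lower barrier, by 8.3 kcal/mol.

From electronic energy to free energy the trifluoromethyl member's barrier moves by +13.6 kcal/mol and the methyl member's by +13.1 kcal/mol; the gap, the methyl member's barrier less the trifluoromethyl member's, goes from +8.8 kcal/mol to +8.3 kcal/mol: a move of 0.5 kcal/mol.

Across 562 counted pairs of 457 reactions in this class, 13.5 kcal/mol is the median size of a barrier's move and 0.4 kcal/mol that of a gap's; eight of ten gaps move by 0.7 kcal/mol or less; of the 276 pairs whose gap is called in electronic energy, the order in free energy is the same in 221, the reverse in none and too close to call in 55; this pair is one of those counted.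

If a further pair of this class is in question, carry the gap over from electronic energy to free energy unchanged and allow 0.7 kcal/mol, which covers eight cases of ten; a barrier by itself moves by 13.5 kcal/mol in the median, at least twice as far as a gap (0.4 kcal/mol); how true the harmonic treatment is lies outside these numbers.

The gap of this pair moves by 0.5 kcal/mol, which lies within the 0.7 kcal/mol that covers eight cases of ten; the order of the two holds, with the trifluoromethyl member the lower in electronic energy as in free energy.

How often such an estimate holds was counted on some computed cases of the class; for further cases it may hold less often.

A basis as small as def2-SVP describes oxidised sulfur poorly. On the same geometries the more reliable ωB97M-V/def2-TZVP gives electronic barriers of 16.2 kcal/mol for the trifluoromethyl member and 24.5 kcal/mol for the methyl member.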